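`[CH2:4]1[CH2:2][CH:1]([CH2:7][CH2:3][CH2:5]1)[O:6][C@@H]1[C@]2([C@@](C1)(C(=O)C(N2)=O)C(OCC)=O)c1ccccc1`

An ether oxygen, O6, links the moving ring to a cyclobutane carbon that bears hydrogen and stands between a ring methylene and a carbon carrying a phenyl group. That phenyl-bearing carbon and the cyclobutane carbon with an ethyl ester are the fusion atoms of a lactam ring, which holds an amide nitrogen and a ketone carbonyl beside the amide carbonyl. The full structure is `[CH2:4]1[CH2:2][CH:1]([CH2:7][CH2:3][CH2:5]1)[O:6][C@@H]1[C@]2([C@@](C1)(C(=O)C(N2)=O)C(OCC)=O)c1ccccc1`. OrbMol v2 (a neural network potential) supplied both energies and geometries. The moving ring runs C1-C7-C3-C5-C4-C2. O6 on C1 is its sole substituent, C7 and C2 flank that carbon, and C5 lies across the ring from it. The fused core hangs from the ring through O6 alone, and the other ring atoms are methylene groups. The step is a cyclohexane ring leaving its chair. The drawing leaves several questions open. How does O6 stand on C1 at the start? Which forms bound the step, and how puckered is the ring at each point? What energy separates those points? O6 on C1 is axial in the starting chair. The path starts from this chair, which need not be the lower one. The two minima are a chair and a twist-boat. At the transition state the ring's puckering amplitude comes to 0.58 Å; it is 0.57 Å in the chair and 0.78 Å in the twist-boat. The potential was built to copy ωB97M-V/def2-TZVPD. The energies follow for the same path, in the chair, at the saddle point and in the twist-boat. Barriers start from the starting minimum, as gas-phase electronic energy. The path crosses an 11.1 kcal/mol barrier. The path started from one initial conformer. Counted from the start, the final form is 5.4 kcal/mol higher. The twist-boat then faces a barrier of 5.7 kcal/mol for the way back. The step ends short of the inverted chair, which was not calculated.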